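I start a scheme like this by looking at what hangs on the atoms that have to react: `CC(=O)[N-:5]/[N+:1](C)=[N:2]/C.C[C:8]#[C:4]Br>>CC(=O)[N:5]1[N:1](C)[N:2](C)[C:8](C)=[C:4]1Br`. The left-hand molecule, `C/[N:2]=[N+:1](\C)[N-:5]C(C)=O`, is a chain of three nitrogens, N5, N1 and N2, and each of them carries one group. N5, at one end, carries an acetyl group, joined through its carbonyl carbon, and bears the formal negative charge. N1, in the middle, carries a methyl group and bears the formal positive charge. N2, at the other end, carries a methyl group as well and is joined to N1 by a double bond, while N1-N5 is drawn as a single bond. The other molecule, `C[C:8]#[C:4]Br`, is a short alkyne whose two triple-bonded carbons are C8 and C4. C8 carries a methyl group and C4 carries a bromine atom.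

As drawn, from left to right, this step is a 1,3-dipolar cycloaddition of an azimine to an alkyne.

Now match the ends. The chain ends in N5 and N2, the alkyne ends in C4 and C8, and the drawn product, `CC(=O)[N:5]1[C:4](Br)=[C:8](C)[N:2](C)[N:1]1C`, shows which goes with which. N2-C8 forms, so the nitrogen end with the methyl group meets the alkyne carbon with the methyl group. N5-C4 forms, so the nitrogen with the acetyl group ends up bonded to the carbon with the bromine. That makes two new bonds, and no bond is drawn as breaking. N2-N1 drops to a single bond, and C8-C4 drops to a double bond. N1-N5 is drawn as a single bond on both sides of the arrow. The product is a five-membered ring, running N5, N1, N2, C8, C4 and back to N5, and it carries no formal charges. Every group stays on the atom it started on: the acetyl group on N5, methyl groups on N1, N2 and C8, and the bromine on C4. None of these five atoms carries a hydrogen, on either side of the arrow. In the product, two neighbouring ring nitrogens each carry a methyl group, and the ring double bond has a methyl group at one end and the bromine at the other. At the saddle point the reacting atoms form a ring of five atoms.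

Energies are electronic, at B3LYP-D3(BJ)/def2-SVP in the gas phase, counted from the complex of the two partners; how far a bond has come means the share made of its change in Wiberg bond order between the path's two ends. The step has a barrier of 17.7 kcal/mol and a reaction energy of -55.1 kcal/mol. At the saddle point N2-C8 measures 2.20 Å (bond order 0.30) and N5-C4 measures 2.22 Å (bond order 0.28). The 158 steps of its class, computed alike, have a median of 30% for how far the two forming bonds have come at the saddle point, and eight of ten lie between 28% and 32%; here it is 28% on the mean: this step lies at the lower edge of that span, within a point of its end. These steps split at their median reaction energy, -51.5 kcal/mol: the more downhill half has its saddle points at a median of 29%, the other half at 30%: within a point of each other: in this class the two halves do not part; this step is of the more downhill half. Three classes, computed alike and ordered by their median reaction energies, each with that median and, behind it, the median of how far the bonds have come at its saddle points: this step's own class, 158 steps: -51.5 kcal/mol, 30%; 37 steps of the kind a transfer of two hydrogens from formic acid to an imine, drawn as one step: -17.3 kcal/mol, 50%; 74 steps of the kind a loss of dinitrogen from a 2,5-disubstituted tetrazole to a nitrile imine: +20.4 kcal/mol, 68%. Within 2 points of the median of this step's class: there lie eight of ten or more of its steps, and so much a next step of the class has to allow for.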